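What barrier does the step `CC(=O)[N-:4]/[N+:7](C)=[N:5]/C.Br[C:8]#[CH:9]>>CC(=O)[N:4]1[N:7](C)[N:5](C)[C:8](Br)=[CH:9]1` have, and what does its transition state look like?

The forecaster could see the structures, the bonds that change, the level, the medium and what was asked; it could see no number of the calculation. The step drawn here, read from left to right, is a 1,3-dipolar cycloaddition of an azimine to an alkyne. Partner A is `C/[N:5]=[N+:7](\C)[N-:4]C(C)=O`, which bears N4, N5 and N7, and partner B is `[CH:9]#[C:8]Br`, which bears C8 and C9.

In the drawing, N4 carries an acetyl group, N7 and N5 each carry a methyl group, C8 carries the bromine and C9 carries a hydrogen. Two bonds form, N5-C8 and N4-C9. In the same step N5-N7 drops to a single bond and C8-C9 drops to a double bond. The product is a five-membered ring of three nitrogens and two carbons.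

The forecaster reasoned that the acetyl group on N4 would draw density away and lower the highest occupied orbital of the dipole. It expected a moderately slow but respectable dipole as a result. The forecaster argued that nitrogen rich in electrons and a small reactive alkyne would keep the electronic barrier in check; it expected an entropic cost on top of that in the free-energy barrier. The forecaster reasoned that the unsubstituted carbon C9 was the more exposed and more electrophilic end. It expected the bond to C9 to be the shorter of the two forming bonds at the transition state. The forecaster thought that the bromine on C8 would stretch N5-C8 and that the methyl group on N5 would add a little to that. The forecaster judged the transition state to be central because the forming bonds would still be longer than in the product and the alkyne only partly bent.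

The optimised saddle point carries a single imaginary frequency of 311i cm-1, and the path has a single stage. One forming bond appears with N5-C8 measuring 2.27 Å at the transition state. The forecast of 2.38 Å for N5-C8 was 0.11 Å too long, which counts as a hit. The other forming bond shows N4-C9 measuring 2.13 Å. The forecast of 2.22 Å for N4-C9 was 0.09 Å too long, which counts as a hit. In the finished ring the calculation has N5-C8 measuring 1.42 Å at the product end of the path and N4-C9 measuring 1.41 Å.

How far have the bonds come? Here the charges are IAO charges and the bond orders are of Wiberg's kind, in the IAO basis, at B3LYP-D3(BJ)/def2-SVP. The two forming bonds stand at a bond order of 0.27 for N5-C8 at the transition state and a bond order of 0.31 for N4-C9. In the dipole and the alkyne, the bonds that change order show a bond order of 1.42 for N5-N7 and a bond order of 2.48 for C8-C9. N5-C8 has covered 25% of the way to its product bond order, and N4-C9 has covered 28% of the way to its product bond order. The two forming bonds have made 27% of their change in bond order on average, and the calculation reports a synchronicity of 0.95 at the transition state. As to where the saddle point sits on the path, the blind forecast that the transition state would be central does not hold: this is an early transition state.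

The charges at the reacting ends come next. The acylated nitrogen N4 carries -0.36 e on N4 at the reactant end of the path and -0.23 e on N4 at the transition state. The alkyne carbon C9 carries -0.21 e on C9 at the reactant end of the path and -0.18 e on C9 at the transition state.

For the cost of reaching this structure, what follows is free energy (harmonic, 1 atm) at ωB97M-V/def2-TZVP on geometries from B3LYP-D3(BJ)/def2-SVP in the gas phase wherever nothing else is named, with each barrier counted from the separated molecules. Partner A has the HOMO of partner A at -6.4 eV at B3LYP-D3(BJ)/def2-SVP and the LUMO of partner A at -2.1 eV at B3LYP-D3(BJ)/def2-SVP. Partner B has the HOMO of partner B at -7.4 eV at B3LYP-D3(BJ)/def2-SVP and the LUMO of partner B at 0.0 eV at B3LYP-D3(BJ)/def2-SVP. Between the two, the gap from the HOMO of partner A to the LUMO of partner B at B3LYP-D3(BJ)/def2-SVP, 6.4 eV, is larger than the gap from the HOMO of partner B to the LUMO of partner A at B3LYP-D3(BJ)/def2-SVP, 5.3 eV. Across the whole step the calculation finds a reaction energy in free energy (harmonic, 1 atm) between the separate, relaxed molecules of the two sides at ωB97M-V/def2-TZVP//B3LYP-D3(BJ)/def2-SVP in the gas phase that comes to -50.2 kcal/mol. Reshaping partner A takes 5.9 kcal/mol of electronic energy to distort partner A into its transition-state shape at B3LYP-D3(BJ)/def2-SVP in the gas phase. Reshaping partner B takes 11.5 kcal/mol of electronic energy to distort partner B into its transition-state shape at B3LYP-D3(BJ)/def2-SVP in the gas phase. Once distorted, the two meet with an electronic interaction energy of -10.6 kcal/mol between the two distorted partners at the transition state at B3LYP-D3(BJ)/def2-SVP in the gas phase. The climb then appears as a 6.9 kcal/mol barrier in electronic energy above the separated molecules at B3LYP-D3(BJ)/def2-SVP in the gas phase. The height asked for in the question is a 26.4 kcal/mol barrier in free energy (harmonic, 1 atm) above the separated molecules at ωB97M-V/def2-TZVP//B3LYP-D3(BJ)/def2-SVP in the gas phase. The blind forecast of 24.0 kcal/mol for the barrier in free energy (harmonic, 1 atm) above the separated molecules at ωB97M-V/def2-TZVP//B3LYP-D3(BJ)/def2-SVP in the gas phase was 2.4 kcal/mol too low.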